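`C[C:10]#[N+:5][CH-:4]/[C:9](C)=[C:7](/c1ccc(F)cc1)[CH3:6]`

C10 carries a methyl group and is joined by a triple bond to N5, which bears the formal positive charge. N5 is bonded to C4, a CH carbon with the formal negative charge. C4 is bonded to C9, which carries a methyl group of its own and a double bond to C7. C7 carries a para-fluorophenyl group and the methyl carbon C6, and one hydrogen of that methyl group, H6, is the atom that moves. The reaction as drawn is `C[C:10]#[N+:5][CH-:4]/[C:9](C)=[C:7](/c1ccc(F)cc1)[CH3:6]>>C/[CH:10]=[N:5]/[CH:4]=[C:9](/C)[C:7](c1ccc(F)cc1)=[CH2:6]`. The step drawn here, read from left to right, is a [1,6] shift of hydrogen from a methyl group, cis to the dipole on the far carbon of the vinyl group, to the nitrile carbon of a C-vinyl nitrile ylide, giving a 2-azatriene.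

The drawn structures give the bookkeeping. One bond forms, H6-C10, and one breaks, H6-C6. On the product side C6 is a methylene end on C7: C6-C7 rises to a double bond, C7-C9 drops to a single bond, C9-C4 rises to a double bond and N5-C10 drops from a triple to a double bond. The formal charges on N5 and C4 are absent from the product, which is neutral as drawn. C10 there carries the former H6 beside its methyl group, while the para-fluorophenyl group stays on C7 and the methyl group stays on C9. Three things are open: where on the path the transition state lies, how far the bond changes have come there, and how high it stands.

Following the atoms along the path calls for energies and bond orders. Here the level is B3LYP-D3(BJ)/def2-SVP in the gas phase, energies are told in electronic energy and a barrier is measured from the minimum at the reactant end of the path, save where something else is named. By bond order is meant the Wiberg bond order in the IAO basis. The path runs in one stage. The atoms to look at are H6, C6 and C10. 1% into the stretch of the path in which the bonds change, the electronic energy at B3LYP-D3(BJ)/def2-SVP in the gas phase stands at 3.9 kcal/mol above the minimum at the reactant end of the path; H6-C10 is 2.08 Å long (bond order 0.05), H6-C6 is 1.12 Å long (0.89).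

Where does the transition state lie? The transition state is reached at 56% of the stretch of the path in which the bonds change. What do H6-C10 and H6-C6 look like at that point? 56% into the stretch of the path in which the bonds change, the electronic energy at B3LYP-D3(BJ)/def2-SVP in the gas phase stands at 9.0 kcal/mol above the minimum at the reactant end of the path; H6-C10 is 1.45 Å long (bond order 0.37), H6-C6 is 1.29 Å long (0.56). How far have the bond changes come there? Judged by how far the bond changes have come at the transition state, 40% on average (under 40% early, over 60% late), the transition state is central; the per cent of the stretch says where it lies on the way, which is another measure. How high is this saddle point? The climb comes out as a barrier of 9.0 kcal/mol in electronic energy above the minimum at the reactant end of the path at B3LYP-D3(BJ)/def2-SVP in the gas phase. Beside it stands a barrier of 12.6 kcal/mol in electronic energy above the minimum at the reactant end of the path at ωB97M-V/def2-TZVP//B3LYP-D3(BJ)/def2-SVP in the gas phase.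

Then the bonds to look at are again H6-C10 and H6-C6. 76% into the stretch of the path in which the bonds change, the electronic energy at B3LYP-D3(BJ)/def2-SVP in the gas phase stands at 0.3 kcal/mol below the minimum at the reactant end of the path; H6-C10 is 1.14 Å long (bond order 0.77), H6-C6 is 1.69 Å long (0.14). At 76% of that stretch the path is not yet at its end: the energy there lies 20.4 kcal/mol above the minimum at the product end of the path. The calculation gives a reaction energy of -20.7 kcal/mol in electronic energy between the minima at the two ends of the path at B3LYP-D3(BJ)/def2-SVP in the gas phase.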